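In `[CH:8]#[N+:9][CH2-:4].C[C:6](C)=[CH:2]C(F)(F)F>>C[C:6]1(C)[CH2:4][N:9]=[CH:8][C@H:2]1C(F)(F)F` the bonds to be made are C8-C2 and C4-C6, and C2-C6 drops to a single bond. The step drawn here, read from left to right, is a 1,3-dipolar cycloaddition of a nitrile ylide to an alkene. The ylide is a chain of three heavy atoms. C8 at one end bears a single hydrogen and stands in a triple bond to the central N9, which carries the formal positive charge. C4 at the other end is a methylene carbon with the formal negative charge. The alkene is trisubstituted: C6 bears two methyl groups, and C2 bears one hydrogen and the trifluoromethyl group. The product `C[C:6]1(C)[CH2:4][N:9]=[CH:8][C@H:2]1C(F)(F)F` holds a five-membered ring of C6, C4, N9, C8 and C2, and it carries no formal charges. N9 now stands in a double bond to C8, C6 is a quaternary carbon, and C2 is a stereocentre, drawn with one configuration. The geometries come from B3LYP-D3(BJ)/def2-SVP; the barriers, electronic energies in the gas phase, count from the separated molecules. Between M06-2X/def2-TZVP and ωB97M-V/def2-TZVP this step's barrier moves by +0.1 kcal/mol: from 7.7 kcal/mol to 7.8 kcal/mol. The median move among 250 steps of its class computed alike is -0.2 kcal/mol; between -0.5 kcal/mol and +0.1 kcal/mol fall eight of ten moves: this step lies at the upper edge of that span. The class's median move, -0.2 kcal/mol, is slight, and the allowance is what counts; take the barrier at M06-2X/def2-TZVP of a next step computed alike and add the median of its class; the barrier at ωB97M-V/def2-TZVP should lie within 0.3 kcal/mol of that: among the steps counted the allowance covered eight of ten or more. With nothing added this step's barriers at M06-2X/def2-TZVP and at ωB97M-V/def2-TZVP lie 0.1 kcal/mol apart; the sum comes to 7.5 kcal/mol with the median, 0.3 kcal/mol away: within the allowance; here the barrier at M06-2X/def2-TZVP taken as it is lies nearer than the sum. The 250 steps counted do not include this step.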